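In `C[S@:7](=[O:6])[S:2][CH:1](c1ccncc1)c1ccncc1>>C[S:7][OH:6].c1cc([C:1](c2ccncc2)=[S:2])ccn1`, H1-O6 has to be made, and H1-C1 and S2-S7 have to be broken. The step drawn here, read from left to right, is a syn elimination of a thiosulfinate over five centres, giving a thiocarbonyl compound and a sulfenic acid. The reactant, `C[S@:7](=[O:6])[S:2][CH:1](c1ccncc1)c1ccncc1`, is one molecule with a chain of four heavy atoms at its core: O6 on S7, S7 on S2, S2 on C1. S7 bears a methyl group and a double bond to O6, and it is drawn as a stereocentre with a set configuration. S2 is a divalent sulfur, bonded to S7 and C1. C1 is a saturated carbon that bears H1 and two pyridine rings, each attached through the ring carbon opposite the ring nitrogen. O6 carries no hydrogen in the reactant, and the chain between O6 and H1 runs through S7, S2 and C1. No atom carries a formal charge as drawn. At the saddle point the reacting atoms form a ring of five atoms: H1, C1, S2, S7 and O6. The products are two molecules. In the sulfenic acid `C[S:7][OH:6]`, H1-O6 is the new bond, S7-O6 drops to a single bond, and S7 is no longer a stereocentre. In the thiocarbonyl compound `[S:2]=[C:1](c1ccncc1)c1ccncc1`, C1-S2 rises to a double bond, and S2 is bonded to C1 alone. The two barriers are taken from the reactant at its lowest located minimum; one level serves throughout, B3LYP-D3(BJ)/def2-SVP in the gas phase, for geometries and harmonic frequencies too; in this class one molecule passes through the saddle point. The zero-point energy is the vibrational energy left at absolute zero; the saddle point's share less the starting point's is added to the electronic barrier. In electronic energy the barrier is 12.7 kcal/mol, with zero-point energy 9.0 kcal/mol: this step's correction comes to -3.7 kcal/mol. 32 steps of the class are counted: their median correction is -3.6 kcal/mol, and four of five run from -3.7 kcal/mol to -3.3 kcal/mol; this step's correction lies at the lower end of that range. Taking 3.6 kcal/mol off the electronic barrier of each of these steps gave the one with zero-point energy to within 0.3 kcal/mol in at least four cases in five: the margin to keep. Checked on this step itself: 9.1 kcal/mol from the rule, 9.0 kcal/mol from the calculation, a distance of 0.1 kcal/mol, inside the margin. The def2-SVP basis is too small for the bonds of oxidised sulfur. With the geometries unchanged, a better level, ωB97M-V/def2-TZVP, gives this step an electronic barrier of 23.2 kcal/mol.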